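`C/[CH:4]=[CH:9]\O.C=[C:2](C)[NH:3]N`

Which bonds are made and broken among C2, N3, C4 and C9 in `C/[CH:4]=[CH:9]\O.C=[C:2](C)[NH:3]N>>C=[C:2](C)[C@H:4](C)[C@H:9](O)[NH:3]N`? The steps classed with this one are steps that start from two molecules, taken from a public data set and computed anew; they share one pattern of bonds with it: a carbon-carbon bond forms, a carbon-nitrogen bond forms, a carbon-nitrogen bond breaks and a carbon-carbon double bond becomes a single bond. In the steps of one class the same bonds change and the same ones share an atom; the members have at most 10 non-hydrogen atoms.

One partner is an enol: C4 and C9 share the double bond, C4 carries a methyl group and a hydrogen, and C9 carries the hydroxyl group and a hydrogen, with the methyl and hydroxyl groups drawn cis across the double bond. The other partner is a hydrazine with an alkenyl group on one nitrogen: N3 carries a hydrogen and the terminal amino group and is bonded to C2, which also carries a methyl group and a double bond to a methylene end. In the step, C2-C4 forms, N3-C9 forms, N3-C2 breaks and C9-C4 drops to a single bond. At the saddle point, C2, C4, C9 and N3 form a ring of four atoms. In the product, C4 and C9 stand in a chain between C2 and N3. C2 has C4 in place of N3, and N3 has C9 in place of C2. C4 now bears C2, C9, its methyl group and a hydrogen, and C9 bears C4, N3, the hydroxyl group and a hydrogen; both are new stereocentres.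

Counted from the separated molecules: electronic energies, gas phase, geometries from B3LYP-D3(BJ)/def2-SVP throughout. This step's barrier is 62.4 kcal/mol at M06-2X/def2-TZVP and 61.7 kcal/mol at ωB97M-V/def2-TZVP: it moves by -0.7 kcal/mol. Among the 217 steps of its class computed alike the median move is -0.9 kcal/mol; between -2.0 kcal/mol and +0.2 kcal/mol lie eight of ten: this step lies inside that span. Here the allowance outweighs the class's median move, -0.9 kcal/mol; for a next step of this class computed alike, add the class's median to its barrier at M06-2X/def2-TZVP and allow 1.1 kcal/mol either way for the barrier at ωB97M-V/def2-TZVP: in the class itself that held for eight of ten or more of the steps. Left as it stands, this step's 62.4 kcal/mol at M06-2X/def2-TZVP lies 0.7 kcal/mol from its barrier at ωB97M-V/def2-TZVP; the sum with the median, 61.5 kcal/mol, is 0.2 kcal/mol off, within the allowance. The 217 steps counted include this step.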